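Bonds first, with the step itself: `[Pd:2]([C@H:4]([CH2:5]c1ccc(N2C[C@H]3[C@@H]2CNC3)cn1)C(=O)OC)(<-[P:1](C(C)(C)C)(C(C)(C)C)C(C)(C)C)[Br:6]>>[PdH:2]<-1(<-[P:1](C(C)(C)C)(C(C)(C)C)C(C)(C)C)(<-[CH:4](=[CH:5]1c1ncc(cc1)N1[C@H]2CNC[C@H]2C1)C(=O)OC)[Br:6]`. By the drawing, Pd2-H5 forms, and C5-H5 breaks; C5 joins Pd2 as part of the bound alkene. The step is the loss of a beta hydrogen from a palladium alkyl to the metal. At the start Pd2 bears tri-tert-butylphosphine and bromide. The alkyl is bonded to Pd2 through C4, which bears a methyl ester; its neighbour C5 bears a pyridine ring, joined through the carbon next to the ring nitrogen, and that ring carries a fused bicyclic amine. At the start H5 and C5 are held by Pd2 in an agostic contact that is not drawn. OrbMol v2 (a neural network potential) supplied energies and coordinates.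

Working from the drawing, the type of step and a note on the start, with no number in hand, the forecaster reasoned that the agostic start had already done much of the metal's work, with H5 sitting near Pd2 and C5-H5 stretched and weakened. The huge phosphine, it thought, held the metal low-coordinate and roughly T-shaped, which kept the site for the hydrogen open, and no ligand had to leave. With C4 opposite P1, two powerful donors faced each other, which made weakening Pd2-C4 look cheap, while H5 was heading for the place opposite the weak donor bromide, a good spot for a hydride. It took the ester on C4 to firm up the metal-carbon bond at some cost and the heteroaryl ring on C5 to help by stabilising developing alkene character and partial positive charge there, though twisting of the ring and crowding near the tert-butyl groups might take a little back; the distant bicyclic amine hardly counted. The forecaster therefore settled on a small barrier, with little motion beyond the hydrogen rocking toward the metal. It pictured a saddle point fairly product-like in Pd2-H5, near a true hydride length, with C5-H5 well stretched but unbroken and the hydrogen still bridging metal and carbon.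

Now the numbers from the calculation, with the moving hydrogen first. C5-H5 moves from 1.20 Å in the first minimum to 1.65 Å in the transition state. Against the forecast, the guess for C5-H5 in the transition state, 1.50 Å, came out 0.15 Å too short. On the metal side, Pd2-H5 runs from 1.53 Å in the transition state to 1.51 Å in the second minimum, and the guess for Pd2-H5 at the transition state, 1.60 Å, came out 0.07 Å too long. The rest of the frame moves along with it. In the first minimum Pd2-C5 is 2.28 Å, at the transition state 2.25 Å, and Pd2-C4 stands at 2.15 Å at the saddle point, against 2.04 Å in the first minimum and 2.29 Å in the second minimum. C4-C5 is 1.40 Å in the transition state, against 1.48 Å in the first minimum and 1.36 Å in the second minimum. Around the metal, at the saddle point Pd2-P1 reads 2.33 Å; it is 2.39 Å in the first minimum and 2.29 Å in the second minimum, and in the first minimum Pd2-Br6 is 2.46 Å, at the transition state 2.51 Å, in the second minimum 2.55 Å. The angle P1-Pd2-H5 moves from 83° at the saddle to 73° in the second minimum.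

OrbMol v2 aims to copy ωB97M-V/def2-TZVPD; a small network trained at that level on similar steps corrected the electronic energies. Energies next. The measure is gas-phase electronic energy, from the starting form, except where stated. Here the step costs a climb of 2.7 kcal/mol in electronic energy to the saddle point. The barrier rests on a single initial conformer. On the barrier in electronic energy the forecaster named 5.0 kcal/mol, which is 2.3 kcal/mol too high. The second figure to note is a free energy barrier of 1.8 kcal/mol at 298 K and one atmosphere (low modes treated after Grimme). Thermal terms were taken from the potential without the correction. End minus start comes to 0.9 kcal/mol in electronic energy, and the two count as level; in free energy at 298 K, the end minus the start is 0.6 kcal/mol.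

A caution for reading these: in one direction, forward or back, the barrier lies near the method's error. The electronic energies hold no zero-point energy, while a hydrogen moves in this step. The geometry leaves two last notes. On Pd2, C4 lies opposite P1 at the start and the former H5 opposite Br6 at the end; forms with the ligands rearranged were not examined. At the end the two groups on the bound alkene stand on opposite sides of the double bond.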